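Given the step `[H]/[N:8]=[CH:1]\C.C1[CH2:2][CH:5]1[OH:3]>>C[CH:1]([NH2:8])[CH2:2]C[CH:5]=[O:3]`, what does making C2-C1 and H3-N8 and breaking C5-C2 and O3-H3 cost, and how far is its barrier corrected, and with what margin for a further step of its kind?

The bonds that change in this step: a carbon-carbon bond forms, a hydrogen-nitrogen bond forms, a carbon-carbon bond breaks, a hydrogen-oxygen bond breaks, a carbon-oxygen single bond becomes a double bond and a carbon-nitrogen double bond becomes a single bond; the members of its class, steps that start from two molecules, drawn from a public data set and recomputed here, share this pattern. The sorting looks at the changing bonds and at which of them share an atom, at nothing beyond in the molecules; the members hold up to 10 non-hydrogen atoms.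

One molecule is ethanimine, `[H]/[N:8]=[CH:1]\C`: N8 is doubly bonded to C1 and carries one hydrogen, and C1 carries one hydrogen and a methyl group. The other is cyclopropanol, `[OH:3][CH:5]1C[CH2:2]1`, a three-membered carbon ring of C2, C5 and one unlabelled methylene carbon; C2 is a methylene carbon as well, C5 carries one hydrogen and the hydroxyl oxygen O3, and H3 is the hydroxyl hydrogen. C5-C2 breaks, and the three-membered ring opens there. C2-C1 forms at the imine carbon. O3-H3 breaks and H3-N8 forms; C5-O3 rises to a double bond and C1-N8 drops to a single bond. At the saddle point the reacting atoms C1, C2, C5, O3, H3 and N8 form a ring of six atoms. What is new in the product, `C[CH:1]([NH2:8])[CH2:2]C[CH:5]=[O:3]`, is an open carbon chain: C5 bears a hydrogen and a doubly bonded oxygen as an aldehyde carbon, C1 bears an amino group with N8 and its two hydrogens, and C2 is a chain methylene bonded to C1.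

The two barriers are taken from the separated molecules; one level serves throughout, B3LYP-D3(BJ)/def2-SVP, for geometries and harmonic frequencies too; free energies are for ideal gases at 1 atm each, 298.15 K; in this class two molecules meet at the saddle point. The Gibbs free energy of activation is the electronic barrier plus the changes in zero-point energy and thermal enthalpy, plus the entropy term, which is minus the temperature times the change in entropy. For this step the calculation gives 18.3 kcal/mol in electronic energy and 30.3 kcal/mol in free energy: its correction is +12.0 kcal/mol. The entropy term alone comes to +13.0 kcal/mol: at the saddle point two molecules move as one unit, and free motion has turned into vibration. 129 of this class's steps give a median correction of +11.1 kcal/mol; their middle four fifths span +9.9 kcal/mol to +12.4 kcal/mol; the step told here lies inside that range. With 11.1 kcal/mol added, the electronic barrier met the barrier in free energy within 1.3 kcal/mol in at least four of five counted steps; the same serves for a further step of the class. Here: 29.4 kcal/mol by the sum, 30.3 kcal/mol by the calculation: 0.9 kcal/mol apart, inside the margin.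

How often such an estimate holds was counted on some computed cases of the class; for further cases it may hold less often.

On the same geometries the more reliable ωB97M-V/def2-TZVP gives this step an electronic barrier of 27.9 kcal/mol.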